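The bonds that have to change in `C[N:1]([CH2:8][CH:5]=[CH2:4])[C:2](c1ccccc1Cl)=[CH2:6]>>C/[N:1]=[C:2](\c1ccccc1Cl)[CH2:6][CH2:4][CH:5]=[CH2:8]` are C6-C4, which forms, and N1-C8, which breaks. On the left, N1 carries a methyl group, the allyl chain through C8, and the vinyl carbon C2. C2 also bears the chlorinated aryl ring, and C6 and C4 are methylene ends of two separate double bonds. Counted along the chain, C6, C2, N1, C8, C5 and C4 are six atoms, so the new bond joins the two ends of that chain. The drawn product shows further changes along it: C2-N1 rises to a double bond, C8-C5 rises to a double bond, C6-C2 drops to a single bond and C5-C4 drops to a single bond. The methyl group stays on N1 and the aryl ring stays on C2.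

As drawn, from left to right, this step is a Claisen-type [3,3]-sigmatropic rearrangement of an allyl vinyl or allyl aryl ether, sulfide or amine.

The calculation locates the saddle point and the minima on both sides at B3LYP-D3(BJ)/def2-SVP in the gas phase. At the saddle point the reacting atoms form a ring of six atoms, in the chair shape. The levels M06-2X/def2-TZVP and ωB97X-D/6-311+G(d,p) enter as single points on those same geometries. How high is the barrier at the geometry's own level? How far does the number differ at each of the other two levels, and what reaction energy goes with each?

Unless something else is named, barriers are counted from the reactant at its lowest located minimum and given in electronic energy, in the gas phase, at B3LYP-D3(BJ)/def2-SVP. Start with the shifts. From B3LYP-D3(BJ)/def2-SVP to M06-2X/def2-TZVP//B3LYP-D3(BJ)/def2-SVP the barrier, counted from the reactant at its lowest located minimum, rises by 2.8 kcal/mol; both barriers are in electronic energy in the gas phase. From B3LYP-D3(BJ)/def2-SVP to ωB97X-D/6-311+G(d,p)//B3LYP-D3(BJ)/def2-SVP the barrier, counted from the reactant at its lowest located minimum, rises by 3.4 kcal/mol; both barriers are in electronic energy in the gas phase. The barriers themselves come next: with the saddle point and the minima on both sides kept as optimised at B3LYP-D3(BJ)/def2-SVP, the barrier in electronic energy above the reactant at its lowest located minimum in the gas phase comes to 36.9 kcal/mol at B3LYP-D3(BJ)/def2-SVP, 39.7 kcal/mol at M06-2X/def2-TZVP and 40.3 kcal/mol at ωB97X-D/6-311+G(d,p).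

Each of these levels also puts a number on the step from end to end, from the reactant to the product, where C6-C4 stands and N1-C8 is gone. The geometry's own level returns a reaction energy of -6.7 kcal/mol at B3LYP-D3(BJ)/def2-SVP in the gas phase, in electronic energy, between the reactant and the product, each at its lowest located minimum. Next stands a reaction energy of -7.3 kcal/mol at M06-2X/def2-TZVP//B3LYP-D3(BJ)/def2-SVP in the gas phase, in electronic energy, between the reactant and the product, each at its lowest located minimum. The set closes with a reaction energy of -9.3 kcal/mol at ωB97X-D/6-311+G(d,p)//B3LYP-D3(BJ)/def2-SVP in the gas phase, in electronic energy, between the reactant and the product, each at its lowest located minimum.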